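`C[BH-:9](C)[N+:7](C(F)(F)F)=[CH2:4]>>C[B:9](C)[N:7](C(F)(F)F)[CH3:4]`

`CC(=O)OC[N+:7]([BH-:9](C)C)=[CH2:4]>>CC(=O)OC[N:7]([B:9](C)C)[CH3:4]`

The two reactions shown share their class: either one, taken from left to right as drawn, is a hydride shift from boron to carbon in the Lewis adduct of a borane and an imine.

The single change between the two structures lies in the group on N7: the trifluoromethyl member carries a trifluoromethyl group there, the acetoxymethyl member an acetoxymethyl group. On the left-hand side of each reaction stands one molecule, in which N7 is bonded to B9 and, by a double bond, to the methylene carbon C4. N7 bears a formal positive charge, and B9, which holds two methyl groups and the hydrogen H9, a formal negative charge. On the right-hand side stands one neutral molecule, in which B9 has three neighbours, its two methyl groups and N7, and C4 is the carbon of a methyl group on N7. For both members the right-hand side has the new bond H9-C4; B9-H9 is lost, and C4-N7 drops to a single bond. On either side the varied group sits on an atom whose bonds change, and next to B9 and C4. In the trifluoromethyl member its carbon, attached to N7, bears three fluorine atoms. In the acetoxymethyl member a methylene carbon is attached to N7, and the ester oxygen on that carbon lies two bonds from N7, with the acetyl group beyond it.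

Reaction energies are ranked with their signs, the more negative being the lower, and not ranked at 1.0 kcal/mol or less apart; a reaction energy is, for both members, the difference between the reactant and the product, each at its lowest located minimum, left-hand side subtracted from right-hand side; the four reaction energies are electronic energies, computed at B3LYP-D3(BJ)/def2-SVP; in the solvent model no structure is relaxed again: reactants and products stand as optimised in the gas phase. The trifluoromethyl member has a reaction energy of -47.6 kcal/mol in the gas phase, the acetoxymethyl member one of -39.8 kcal/mol, so that the trifluoromethyl member lies 7.8 kcal/mol lower. The trifluoromethyl member's reaction energy in a conductor-like polarizable continuum model of acetonitrile amounts to -42.4 kcal/mol, the acetoxymethyl member's to -34.7 kcal/mol: the trifluoromethyl member is lower in reaction energy by 7.7 kcal/mol. The acetoxymethyl member's reaction energy less the trifluoromethyl member's equals the energy of an exchange on paper, in which the acetoxymethyl member's reaction runs forwards and the trifluoromethyl member's backwards. The shifts from the gas phase to the conductor-like model of acetonitrile are +5.2 kcal/mol (the trifluoromethyl member) and +5.1 kcal/mol (the acetoxymethyl member); the difference was +7.8 kcal/mol and becomes +7.7 kcal/mol: a change of 0.1 kcal/mol. The count for this class covers 115 pairs built from 80 reactions: one reaction energy shifts by 5.5 kcal/mol and a pair's difference by 0.6 kcal/mol (median sizes); in eight pairs out of ten the difference changes by 1.0 kcal/mol at most; a lower member can be named in the gas phase in 79 pairs: in the conductor-like model of acetonitrile the same member is lower in 69, the other in none, and the call is too close in 10; that count includes this pair. If a further pair from the class is to be judged, estimate the difference in the conductor-like model of acetonitrile by the one in the gas phase; eight times out of ten the two lie within 1.0 kcal/mol; in 69 of the 79 ranked pairs the lower member stays the same; single reaction energies are shifted at least twice as much, 5.5 kcal/mol against 0.6 kcal/mol in the median; the counts compare one setting with the other and give no verdict on the continuum model. In this pair the difference changes by 0.1 kcal/mol, within the rule's 1.0 kcal/mol; the ranking is the same both times: the trifluoromethyl member lies lower in the gas phase and in the conductor-like model of acetonitrile.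

How often such an estimate holds was counted on some computed cases of the class; for further cases it may hold less often.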